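Take a look at what is drawn, and start with the groups around the atoms that react: `CCC=[C:8]=[O:5].O=[C:2]=[CH:3]F>>CC/C=[C:8]1\[O:5][C:2](=O)[C@@H:3]1F`. The step drawn here, read from left to right, is a [2+2] cycloaddition of two ketenes to a 4-alkylidene beta-lactone (the diketene type). Take C8, in the molecule with the ethyl group. C8 is double-bonded to O5 on one side, and on the other side to an unlabelled carbon that carries one hydrogen and the ethyl group. You have ethylketene, then, and its ethyl group sits one atom away from C8, on that neighbouring carbon. What about the partner? Here C2 is double-bonded to an unlabelled oxygen and to C3, and C3 carries one hydrogen and one fluorine. That is fluoroketene, and its fluorine sits directly on a reacting atom, C3. Which bonds have to change? Compare the labels on both sides. C3 and C8 share no bond on the left, and on the right the C3-C8 bond forms. C2 and O5 also share no bond on the left, and the new C2-O5 bond joins the oxygen of the ethylketene to the carbon of the fluoroketene. Two bonds form, then, and none breaks. Each molecule also gives up a double bond: C3-C2 drops to a single bond, and C8-O5 drops to a single bond. What do you find in the product? A four-membered ring of C8, O5, C2 and C3 is new. C8 now bears a double bond outside the ring to the carbon with the ethyl group, C2 keeps its carbonyl oxygen, and C3 keeps its hydrogen and fluorine and is drawn as a stereocentre. Barriers from the separated molecules, in electronic energy, in the gas phase, on geometries optimised at B3LYP-D3(BJ)/def2-SVP. This step's barrier is 12.6 kcal/mol at B3LYP-D3(BJ)/def2-SVP and 14.4 kcal/mol at ωB97M-V/def2-TZVP: it moves by +1.8 kcal/mol. That move has a median of +2.4 kcal/mol in its class (266 steps computed alike) and runs from +0.7 kcal/mol to +3.4 kcal/mol in eight of ten: this step lies inside that span. In eight of ten or more of these steps the class's median, added to the barrier at B3LYP-D3(BJ)/def2-SVP, gave the barrier at ωB97M-V/def2-TZVP to within 1.7 kcal/mol: on a next step of the class computed alike allow for that much. This step's own sum, 15.0 kcal/mol, misses its barrier at ωB97M-V/def2-TZVP by 0.6 kcal/mol: within the allowance.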